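`O=[C:5]1[NH:3][CH:11]=[N:4][CH2:13]1>>[N+:4](=[CH-:11])=[CH2:13].O=[C:5]=[NH:3]` is the first reaction, and `C=C([N:2]=[O:10])[C:12](=C)[CH2:1][OH:6]>>[O:6]=[CH2:1].C=C1[N:2]([OH:10])[C:12]1=C` is the second reaction. Both are drawn with labels on the atoms whose bonds change, and I read them the way I read any scheme: what goes in, what gets cut, what comes out.

The first reaction starts from `O=[C:5]1[NH:3][CH:11]=[N:4][CH2:13]1`, a five-membered ring with two nitrogens. Going round it: the carbonyl carbon C5, the nitrogen N3 with its hydrogen, the carbon C11 with one hydrogen, the nitrogen N4, and the methylene carbon C13, which is joined back to C5. C5 carries the carbonyl oxygen outside the ring, and with N3 it makes an amide. C11 is drawn with a double bond to N4. Two ring bonds are cut. C11-N3 breaks, and C5-C13 breaks. A ring cut in two places comes apart into two fragments. C5 and N3 leave with the oxygen, and C5-N3 rises to a double bond; the result is `O=[C:5]=[NH:3]`, isocyanic acid, with carbon doubly bonded to oxygen on one side and to nitrogen on the other. The remaining three ring atoms stay in a chain, C11, N4, C13. C13-N4 rises to a double bond, while the double bond drawn between C11 and N4 stays, which gives `[N+:4](=[CH-:11])=[CH2:13]`: a nitrogen with two double bonds and a formal positive charge, next to C11 with a formal negative charge. No atom picks up a new neighbour, and every hydrogen stays where it was. Counting off the drawing, the ring has four bonds to hydrogen: one on N3, one on C11, two on C13.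

All barriers here stand at ωB97M-V/def2-TZVP on geometries from B3LYP-D3(BJ)/def2-SVP in the gas phase; each barrier is counted from the minimum at the reactant end of the path. A frequency calculation at B3LYP-D3(BJ)/def2-SVP gives the zero-point and thermal terms; the temperature is 298.15 K. For the first reaction, in kcal/mol: 85.5 in electronic energy, 80.2 with zero-point energy, 81.4 as an enthalpy, 78.7 as a free energy (harmonic, 1 atm), 78.9 as a free energy (low modes after Grimme, 1 M).

The second reaction starts from `C=C([N:2]=[O:10])[C:12](=C)[CH2:1][OH:6]`, an open chain. Its backbone is a butadiene: two inner carbons joined by a single bond, each with a terminal methylene group doubly bonded to it. One inner carbon, unlabelled, bears a nitroso group, N2 doubly bonded to O10. The other inner carbon is C12, and it bears a hydroxymethyl group: C1 with two hydrogens, then O6, then H6. Two bonds break and two form. C1-C12 breaks, which frees the hydroxymethyl carbon from the chain. O6-H6 breaks and O10-H6 forms: the hydroxyl hydrogen moves from one oxygen to the other. C12-N2 forms, and that closes a three-membered ring of N2, C12 and the carbon that held the nitroso group. Two bonds change order in the drawing: C1-O6 rises to a double bond, and N2-O10 drops to a single bond. Out come `[O:6]=[CH2:1]`, formaldehyde, and `C=C1[N:2]([OH:10])[C:12]1=C`, a three-membered nitrogen ring with a hydroxyl group on N2 and both methylene groups still in place on the ring carbons. At the saddle point the reacting atoms form a ring of six atoms: C12, C1, O6, H6, O10, N2. The starting diene has seven bonds to hydrogen: four in the two terminal methylene groups, two on C1, one on O6.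

The barrier of the second reaction, kind by kind, in kcal/mol: 84.7 (electronic energy), 79.8 (with zero-point energy), 79.7 (enthalpy), 80.0 (free energy, harmonic, 1 atm), 79.8 (free energy, low modes after Grimme, 1 M). From 1 atm to 1 M neither free-energy barrier moves: in each reaction one species becomes one saddle point. What is left of the last step once the standard state is set aside, about +0.3 in the first reaction and about -0.2 kcal/mol in the second, is the low modes' treatment after Grimme.

Side by side, the drawings have a common outline. Each starts from a single molecule built of carbon, hydrogen, nitrogen and oxygen, and each sheds a one-carbon molecule with a carbon-oxygen double bond: isocyanic acid in the first reaction, formaldehyde in the second reaction. In each a carbon-carbon bond next to the departing group is cut. Elsewhere they differ. The first reaction opens a ring and makes no new bond; the second reaction closes a ring and makes two. The first reaction ends in a fragment drawn with formal charges, the second reaction in two molecules drawn without any. The starting ring has an amide, the diene a nitroso group and an alcohol.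

Reading the two drawings for what they share and where they part, one or more of the bonds that form or break in the second reaction end at a hydrogen atom, in the first reaction none does; both start from one molecule and end as more than one. For the ring that splits into two fragments, the first reaction's zero-point step, -5.3 kcal/mol, lies below the first tenth of the 5,257 reactions from one molecule with no hydrogen among the atoms whose bonds form or break: median -1.9, first and last tenth -3.3 and -0.8 kcal/mol. Where H6 passes from O6 to O10, the second reaction's zero-point step, -4.9 kcal/mol, lies below the first tenth of the 445 reactions from one molecule, where a hydrogen goes from oxygen to oxygen: median -3.3, first and last tenth -4.4 and -1.8 kcal/mol. Set the ring cleavage beside the formaldehyde release: adding zero-point energy moves the first reaction's barrier by -5.3 and the second's by -4.9 kcal/mol: about the same step in both. On the bonds to hydrogen counted off the drawings, above 2,500 cm-1 the first reaction has four modes in the reactant and four at the saddle point, the second seven and six; in both the first count equals the number of bonds to hydrogen atoms. O6-H6 breaks and O10-H6 forms in the second reaction, and the modes above 2,500 cm-1 move the first reaction's barrier by +0.5 and the second's by -5.6 kcal/mol: the second reaction's part is the lower by 6.1 kcal/mol; all other modes together move the first's by -5.8 and the second's by +0.7 kcal/mol. Pairs in which just one reaction moves a hydrogen have been counted too: in 78 of 100 pairs of this kind the zero-point step is the lower where a hydrogen is among the atoms whose bonds form or break; in this pair the two steps are about the same. Taking the ring cleavage and the formaldehyde release whole, the two barriers lie within 1.0 kcal/mol of each other at both ends of the series, in electronic energy and in free energy (low modes after Grimme, 1 M).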